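How high is the barrier of the step we have on the board?

Here it is, with its labels: `CCN(CC)c1ccc(NC(=O)c2c([S@@:5]([CH2:9][CH:1]=[CH2:3])=[O:7])nsc2SC)cc1>>[CH2:3]([CH:1]=[CH2:9])[O:7][S:5]c1nsc(c1C(Nc1ccc(N(CC)CC)cc1)=O)SC`

This is a [2,3]-sigmatropic shift of an allyl sulfoxide.

Let us read the two sides slowly before we ask for any number. In the reactant, S5 carries three groups: O7, the methylene carbon C9, and a carbon of a ring. The ring in the drawing has five atoms, a nitrogen and a sulfur among them, and it bears a methylthio group and an amide whose nitrogen is bonded to a benzene ring with a diethylamino group. The labels lie on the sulfinyl sulfur, its oxygen and the allyl chain. That chain runs from S5 through C9 and C1 to C3, with the double bond between C1 and C3. In the product, O7 stands between S5 and C3, and the double bond joins C1 and C9.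

One bond forms, C3-O7, and one breaks, C9-S5. S5-O7 falls to a single bond, C3-C1 falls to a single bond, and C1-C9 becomes double.

What do we want to know? At the saddle point, how long are the forming bond and the breaking bond? How far has each of these five bonds changed there? How high is that saddle point, and where do the two sides stand against each other?

For a yardstick, the reactant has C9-S5 of length 1.83 Å at the path's reactant end, and the product has C3-O7 of length 1.45 Å at the product end of the path. The computed saddle point has lengths of 2.05 Å for C3-O7 and 2.42 Å for C9-S5 in the transition structure.

Now the bond orders, five bonds in one structure. Before we read them, GFN2-xTB provided the bond orders, of Wiberg's kind. The new bond and the breaking bond come out as C3-O7 with a bond order of 0.30 at the transition state and C9-S5 with a bond order of 0.39. For the remaining three, the calculation returns S5-O7 with a bond order of 1.56, C1-C9 with a bond order of 1.47 and C3-C1 with a bond order of 1.49.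

That brings us back to our opening question. Now we turn to the climb: numbers mean gas-phase electronic energy, measured from the minimum at the start of the path, where nothing else is named. The source of both energies and geometries is a neural network potential, OrbMol v2. The step costs us a barrier of 27.2 kcal/mol. The path started from a single starting conformer.

And the two sides of the drawing? The calculation comes to a 2.9 kcal/mol reaction energy from start to end of the path. The potential was trained to match ωB97M-V in def2-TZVPD. To agree with DFT on steps of this kind, the energy of the saddle point was lowered by three tenths of a kcal/mol.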